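Bonds to make and break, read off `N#Cc1ccc([C:1]#[C:9][CH2:4][B:3]2OCCO2)cc1.[CH2:8]=[O:6]>>N#Cc1ccc([C:1](=[C:9]=[CH2:4])[CH2:8][O:6][B:3]2OCCO2)cc1`: C1-C8 and B3-O6 form, C4-B3 breaks. As drawn, from left to right, this step is a propargylboration of an aldehyde, in which the far end of the triple bond takes the carbonyl carbon over a ring of six.

Left side, two molecules. The first is a benzene ring with a cyano group on one carbon and an alkyne on the carbon opposite it. The alkyne carbon C1 is bonded directly to that benzene ring, and its triple-bond partner C9 carries the methylene carbon C4. C4 has two hydrogens and is bonded to B3. The boron atom also belongs to a five-membered ring, made up of the boron, two oxygens and two methylene carbons: a cyclic ester of ethylene glycol. The second molecule is formaldehyde, with C8 double-bonded to O6 and two hydrogens on C8.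

Right side, one molecule, which holds all the atoms of both partners. C1, C9 and C4 now form an allene. The triple bond C1-C9 drops to a double bond, and C9-C4 rises to a double bond. C9 is the central allene carbon and carries no hydrogen, and C4 is a methylene end with its two hydrogens. C1 carries the benzene ring and C8. O6-C8 drops to a single bond, which leaves C8 as a methylene group between C1 and O6. Three oxygens surround the boron on this side: O6 and the two of its ring.

Each reaction energy is taken between the separate, relaxed molecules of the two sides; electronic energies in the gas phase are used throughout; the two levels differ in how the energy is computed, not in the structures: the geometries are those of B3LYP-D3(BJ)/def2-SVP. The reaction energy of this step is -48.6 kcal/mol at B3LYP-D3(BJ)/def2-SVP, -45.7 kcal/mol at ωB97M-V/def2-TZVP; that is a shift of +2.9 kcal/mol. Over 48 counted steps of this class, the same change of level shifts the reaction energy by +3.6 kcal/mol in the median, by +2.8 kcal/mol to +4.7 kcal/mol in eight of ten; this step, one of those counted, lies inside that span. With a further step of this class in hand, the class's rule gives that step's reaction energy at ωB97M-V/def2-TZVP as the one at B3LYP-D3(BJ)/def2-SVP plus 3.6 kcal/mol, usually to within 1.1 kcal/mol, as far as that span reaches from the median; the margin tells how well the one level can stand in for the other in this class, not how accurate either is. On this step: -48.6 kcal/mol plus 3.6 kcal/mol gives -45.0 kcal/mol; the value computed at ωB97M-V/def2-TZVP is -45.7 kcal/mol; the difference, 0.7 kcal/mol, is inside the margin; without the median shift the two values lie 2.9 kcal/mol apart.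

How often such an estimate holds was counted on some computed cases of the class; for further cases it may hold less often.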